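Notes to self, straight from the drawing: `O=C(C(F)(F)F)[C:1]1=[CH:8][CH2:6][O:3][S@:7](=O)[CH2:4]1>>O=C(C(F)(F)F)[C:1]([CH:8]=[CH2:6])=[CH2:4].O=[S:7]=[O:3]`. The reacting atoms first: C1 carries a ketone carbonyl whose far side is a trifluoromethyl group, and C1 is double-bonded to C8, which has one hydrogen. As drawn, from left to right, this step is a retro-hetero-Diels-Alder loss of sulfur dioxide from a sultine to a diene. The reactant `O=C([C:1]1=[CH:8][CH2:6][O:3][S@:7](=O)[CH2:4]1)C(F)(F)F` is a six-membered ring of C1, C8, C6, O3, S7 and C4. C4 links C1 to S7, C6 links C8 to O3, and each of these two carbons has two hydrogens. S7 is drawn as a stereocentre, bonded to O3 in the ring, to C4, and to a second oxygen outside the ring. The product side has two molecules: the diene `[CH2:6]=[CH:8][C:1](=[CH2:4])C(=O)C(F)(F)F` and sulfur dioxide `O=[S:7]=[O:3]`. Two bonds break, C4-S7 and C6-O3, and the ring opens at both places. C4-C1 rises to a double bond, and C8-C6 rises to a double bond. C1-C8 drops to a single bond. The carbon chain of the diene runs C4, C1, C8, C6, which puts the ketone carbonyl on an inner carbon. O3-S7 rises to a double bond, and S7 leaves with both its oxygens. The energies are electronic, in the gas phase; by reaction energy is meant the difference between the separate, relaxed molecules of the two sides; one set of geometries, optimised at B3LYP-D3(BJ)/def2-SVP, serves both levels. The reaction energy of this step is 15.4 kcal/mol at M06-2X/def2-TZVP, 13.0 kcal/mol at ωB97M-V/def2-TZVP; the shift is -2.4 kcal/mol. Within the class, over 326 counted steps, the same change of level shifts the reaction energy by -2.0 kcal/mol in the median, by -2.5 kcal/mol to -1.1 kcal/mol in eight of ten; this step, one of those counted, lies inside that span. With a further step of this class in hand, take 2.0 kcal/mol off its reaction energy at M06-2X/def2-TZVP to estimate the one at ωB97M-V/def2-TZVP; 0.9 kcal/mol is the margin, as far as that span reaches from the median; it is the shift's spread that the margin measures: how near either level comes to the true value is another matter. For this step the rule yields 15.4 kcal/mol less 2.0 kcal/mol, that is 13.4 kcal/mol; the value computed at ωB97M-V/def2-TZVP is 13.0 kcal/mol; the two values lie 0.4 kcal/mol apart, inside the margin.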